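The ring of reacting atoms at the saddle point has four members, and I read them off the step itself: `C[C@@H](O)[CH2:2][CH2:3][CH:5]=O>>C[C@@H](O)[CH:2]=[CH2:3].O=[CH2:5]`. They are C2, C3, C5 and H2.

I go through the drawing slowly. The reactant is an open chain. C2 and C3 are its two methylene carbons, and C5 is the aldehyde carbon at the end. The carbon next to C2 carries the hydroxyl and methyl groups, and it keeps all its bonds. One molecule goes in and two come out.

Now I commit to the bookkeeping. H2 starts on C2 and ends on C5. So C2-H2 breaks and C5-H2 forms. C3-C5 breaks as well. That frees `[CH2:5]=O`, which carries C5 and H2. C2-C3 rises to a double bond, and what remains is `C=C[C@@H](C)O`.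

That settles the bonds. The energies are still open, so I write down my questions. How high is the saddle point above the open chain? How do the two ends of the path stand to each other? How far does each number differ from one level to the next?

I fix the ground next. The saddle point and the minima on both sides were optimised at B3LYP-D3(BJ)/def2-SVP, and every other level here is a single point on those geometries. From here on, the drawing stays as it is and only the energy recipe changes. What follows is electronic energy at B3LYP-D3(BJ)/def2-SVP in the gas phase wherever nothing else is named, with each barrier counted from the minimum at the reactant end of the path.

I start at the geometry's own level. The calculation gives a 69.5 kcal/mol barrier in electronic energy above the minimum at the reactant end of the path at B3LYP-D3(BJ)/def2-SVP in the gas phase. For the whole step I write down a reaction energy of 26.5 kcal/mol in electronic energy between the minima at the two ends of the path at B3LYP-D3(BJ)/def2-SVP in the gas phase.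

Now I take away the dispersion term and keep the basis set. The saddle point then stands at a 69.8 kcal/mol barrier in electronic energy above the minimum at the reactant end of the path at B3LYP/def2-SVP//B3LYP-D3(BJ)/def2-SVP in the gas phase. The whole step comes out as a reaction energy of 25.0 kcal/mol in electronic energy between the minima at the two ends of the path at B3LYP/def2-SVP//B3LYP-D3(BJ)/def2-SVP in the gas phase. I note the shift for this pair of levels. At B3LYP-D3(BJ)/def2-SVP, in electronic energy, the D3(BJ) dispersion term moves the barrier, counted from the minimum at the reactant end of the path, by 0.4 kcal/mol, which counts as about the same.

Two levels remain, and they share a basis set. I take them one at a time, with the same three entries for each.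

The next one assigns the saddle point a 68.5 kcal/mol barrier in electronic energy above the minimum at the reactant end of the path at M06-2X/def2-TZVP//B3LYP-D3(BJ)/def2-SVP in the gas phase. Over the whole step I get a reaction energy of 26.2 kcal/mol in electronic energy between the minima at the two ends of the path at M06-2X/def2-TZVP//B3LYP-D3(BJ)/def2-SVP in the gas phase. Going from B3LYP-D3(BJ)/def2-SVP to M06-2X/def2-TZVP//B3LYP-D3(BJ)/def2-SVP, in electronic energy in the gas phase, moves the barrier, counted from the minimum at the reactant end of the path, by 1.0 kcal/mol, which counts as about the same.

One level is left. For the saddle point I now have a 69.5 kcal/mol barrier in electronic energy above the minimum at the reactant end of the path at ωB97M-V/def2-TZVP//B3LYP-D3(BJ)/def2-SVP in the gas phase. The whole step stands at a reaction energy of 26.3 kcal/mol in electronic energy between the minima at the two ends of the path at ωB97M-V/def2-TZVP//B3LYP-D3(BJ)/def2-SVP in the gas phase. Going from B3LYP-D3(BJ)/def2-SVP to ωB97M-V/def2-TZVP//B3LYP-D3(BJ)/def2-SVP, in electronic energy in the gas phase, moves the barrier, counted from the minimum at the reactant end of the path, by 0.1 kcal/mol, which counts as about the same.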